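Two bonds have to be made in `C[C:3]#[N+:1][S-:2].CO[C:8]1=[CH:9]CCCC1=O>>CO[C@:8]12C(=O)CCC[C@H:9]1[S:2][N:1]=[C:3]2C`: C3-C8 and S2-C9. None is drawn as breaking. C8-C9 drops to a single bond, and C3-N1, drawn as a triple bond on the left, is a double bond on the right.

The step drawn here, read from left to right, is a 1,3-dipolar cycloaddition of a nitrile sulfide to an alkene.

C3 carries the methyl group, N1 the formal positive charge and S2 the formal negative charge. The other reactant is a six-membered ring in which C8 bears the methoxy group and stands next to the ketone carbon, while C9 bears one hydrogen. With C3 bonded to C8 and S2 bonded to C9, the atoms C3, N1, S2, C9 and C8 make up a five-membered ring, fused to the six-membered ring along C8-C9.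

The saddle point and the minima on both sides were optimised at B3LYP-D3(BJ)/def2-SVP, and every other level met here is a single point on those geometries. How high is the barrier to this saddle point? How far does its value differ from one level to another? And what is the reaction energy at each level?

Unless something else is named, an energy here is an electronic energy at B3LYP-D3(BJ)/def2-SVP in the gas phase, and a barrier is counted from the separated molecules. The basis set is the change in the opening comparison: going from B3LYP-D3(BJ)/def2-SVP to B3LYP-D3(BJ)/6-31G(d)//B3LYP-D3(BJ)/def2-SVP, in electronic energy in the gas phase, moves the barrier, counted from the separated molecules, by 1.0 kcal/mol, which counts as about the same. A different functional on the original basis set comes next: going from B3LYP-D3(BJ)/def2-SVP to PBE0-D3(BJ)/def2-SVP//B3LYP-D3(BJ)/def2-SVP, in electronic energy in the gas phase, lowers the barrier, counted from the separated molecules, by 1.1 kcal/mol. The following level differs in both functional and basis set: going from B3LYP-D3(BJ)/def2-SVP to ωB97M-V/def2-TZVP//B3LYP-D3(BJ)/def2-SVP, in electronic energy in the gas phase, raises the barrier, counted from the separated molecules, by 4.9 kcal/mol. The remaining level returns to the original basis set: going from B3LYP-D3(BJ)/def2-SVP to ωB97X-D/def2-SVP//B3LYP-D3(BJ)/def2-SVP, in electronic energy in the gas phase, raises the barrier, counted from the separated molecules, by 4.7 kcal/mol. For the barriers themselves, the barrier in electronic energy above the separated molecules in the gas phase, always with the saddle point and the minima on both sides as optimised at B3LYP-D3(BJ)/def2-SVP, comes to 4.9 kcal/mol at B3LYP-D3(BJ)/def2-SVP, 5.9 kcal/mol at B3LYP-D3(BJ)/6-31G(d), 3.8 kcal/mol at PBE0-D3(BJ)/def2-SVP, 9.8 kcal/mol at ωB97M-V/def2-TZVP and 9.6 kcal/mol at ωB97X-D/def2-SVP.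

Now the two ends of the step, the separated reactants and the fused product. They are linked by a reaction energy in electronic energy between the separate, relaxed molecules of the two sides at B3LYP-D3(BJ)/def2-SVP in the gas phase that comes to -34.1 kcal/mol. The single point with the changed basis set returns a reaction energy in electronic energy between the separate, relaxed molecules of the two sides at B3LYP-D3(BJ)/6-31G(d)//B3LYP-D3(BJ)/def2-SVP in the gas phase that comes to -34.4 kcal/mol. Next in the same order comes a reaction energy in electronic energy between the separate, relaxed molecules of the two sides at PBE0-D3(BJ)/def2-SVP//B3LYP-D3(BJ)/def2-SVP in the gas phase that comes to -42.3 kcal/mol. The following single point yields a reaction energy in electronic energy between the separate, relaxed molecules of the two sides at ωB97M-V/def2-TZVP//B3LYP-D3(BJ)/def2-SVP in the gas phase that comes to -42.1 kcal/mol. The sequence closes with a reaction energy in electronic energy between the separate, relaxed molecules of the two sides at ωB97X-D/def2-SVP//B3LYP-D3(BJ)/def2-SVP in the gas phase that comes to -40.0 kcal/mol.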